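`Br[C:6]#[N+:1][O-:2].CO[C:7]1=[CH:3]CCC1=O`

As drawn, the two carbons of the double bond carry different groups: C7 bears a methoxy group and is bonded to the carbonyl carbon of the ring, whereas C3 bears one hydrogen and is bonded to a ring methylene. The molecule that holds them is the methoxycyclopentenone `CO[C:7]1=[CH:3]CCC1=O`. Its ring has five carbons: C7, C3, two adjacent methylene groups and the ketone carbon, which closes the ring back to C7.

Its partner is bromonitrile oxide, `Br[C:6]#[N+:1][O-:2]`. Here a bromine sits on C6, and C6 is triply bonded to N1. N1 carries a formal positive charge and is joined to O2, which carries a formal negative charge. Bromine is the one substituent on this chain; the oxygen end bears no group.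

The reaction joins the two ends of the chain to the two ends of the double bond. C6-C7 forms between the bromine-bearing carbon and the methoxy-bearing ring carbon, and O2-C3 forms between the oxygen end and the hydrogen-bearing ring carbon. In the same step, C7-C3 drops to a single bond and C6-N1 drops to a double bond.

The product, `CO[C@:7]12C(=O)CC[C@H:3]1[O:2][N:1]=[C:6]2Br`, is a neutral bicycle with no formal charges. A new ring of five atoms, made up of C7, C3, O2, N1 and C6, is fused to the original carbocycle through the bond between C7 and C3. The bromine stays on C6, which is now doubly bonded to N1. The methoxy group stays on C7, which now has four non-hydrogen neighbours: the methoxy oxygen, the ketone carbon, C3 and C6. C3 keeps its hydrogen and now carries O2. The ketone and both methylene groups remain in the carbocycle as they were.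

A card of this reaction's class is counted over 34 reactions that we have computed ourselves, each with a path that joins its two ends; each is, as drawn, a 1,3-dipolar cycloaddition of a nitrile oxide to an alkene; all of them pair a nitrile oxide with a cyclic enone, come from parent structures in which the group on the nitrile oxide's carbon and the group on the double-bond carbon beside the carbonyl carbon of the cyclopentenone are varied, and have 10 to 12 non-hydrogen atoms in all. A barrier counts from the separated molecules; all energies are electronic, at ωB97M-V/def2-TZVP//B3LYP-D3(BJ)/def2-SVP in the gas phase. The card's barriers have a median of 12.2 kcal/mol; eight of ten lie between 8.8 kcal/mol and 15.0 kcal/mol. How far such an estimate carries, the members show: left out in turn and given the median of the others, they are missed by 2.3 kcal/mol on the mean; for 41% of them the estimate lies within two kcal/mol. This reaction's own estimate, made without it, is 12.3 kcal/mol. Its calculated barrier is 12.0 kcal/mol. Among the card's barriers this one lies inside the span that holds eight of ten. The estimate missed by 0.3 kcal/mol, too high; that is smaller than the card's mean error of 2.3 kcal/mol. At the saddle point, for C6-C7 eight of ten of the card's reactions have 2.11 Å to 2.26 Å, the card estimates 2.21 Å, and the calculation gives 2.24 Å; for O2-C3 eight of ten of the card's reactions have 2.16 Å to 2.56 Å, the card estimates 2.31 Å, and the calculation gives 2.24 Å. The saddle point is early, judged by how far the bond changes have come.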